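The trifluoromethyl member: `FC(F)(F)[C:3]#[N+:2][O-:7].[CH2:1]=[S:9]>>FC(F)(F)[C:3]1=[N:2][O:7][CH2:1][S:9]1`. The vinyl member: `C=C[C:3]#[N+:2][O-:7].[CH2:1]=[S:9]>>C=C[C:3]1=[N:2][O:7][CH2:1][S:9]1`. The two reactions shown share their class: either one, taken from left to right as drawn, is a 1,3-dipolar cycloaddition of a nitrile oxide to a thiocarbonyl group.

One group is changed between the two: the trifluoromethyl member has a trifluoromethyl group where the vinyl member has a vinyl group. The left-hand side of each reaction holds two molecules. One is the nitrile oxide, with C3 triply bonded to N2, N2 bonded to O7, a formal positive charge on N2 and a formal negative charge on O7. The other is the thiocarbonyl partner, with C1 double-bonded to S9. The right-hand side holds one neutral molecule, a five-membered ring running C3, N2, O7, C1, S9. Two bonds form: C3-S9 and O7-C1. The triple bond C3-N2 becomes a double bond, and S9-C1 drops to a single bond. Neither of these links is gone. On both sides the changed group is bonded directly to C3, one of the atoms whose bonds change.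

For both members the reaction energy is taken between the separate, relaxed molecules of the two sides, right-hand side less left-hand side; reactants and products keep the structures optimised at B3LYP-D3(BJ)/def2-SVP, where their harmonic frequencies are computed as well; lower means more negative or less positive, and a lower member is named only where the two differ by more than 1.0 kcal/mol; what is compared throughout is the reaction energy at B3LYP-D3(BJ)/def2-SVP in the gas phase; free energy is meant at 298.15 K, with each molecule as an ideal gas at 1 atm; both reactions join two molecules into one; the entropy lost with the free motion of two molecules enters only the free energy, with a plus sign. In electronic energy the reaction energy of the trifluoromethyl member is -46.1 kcal/mol and that of the vinyl member -43.7 kcal/mol; the difference comes to 2.4 kcal/mol, and the lower value belongs to the trifluoromethyl member. The trifluoromethyl member's reaction energy in free energy amounts to -29.1 kcal/mol, the vinyl member's to -27.1 kcal/mol: the trifluoromethyl member is lower in reaction energy by 2.0 kcal/mol. Run the vinyl member's reaction forwards and the trifluoromethyl member's backwards, on paper: the energy of that exchange is the vinyl member's reaction energy less the trifluoromethyl member's. Between electronic energy and free energy the shifts in reaction energy are +17.0 kcal/mol for the trifluoromethyl member, +16.6 kcal/mol for the vinyl member; with its sign, the difference is +2.4 kcal/mol before and +2.0 kcal/mol after the change, 0.4 kcal/mol apart. For 83 counted pairs from 59 reactions of the class, a pair's difference changes by a median of 0.8 kcal/mol, against 16.4 kcal/mol for a reaction energy alone, both as sizes; in eight pairs out of ten the change is 1.0 kcal/mol or less; ranking is possible in electronic energy for 55 pairs: in free energy the ranking comes out the same in 53, opposite in none, too close to call in 2; this pair is one of the pairs counted for the class. On a further pair from this class, the difference in electronic energy is kept as the estimate in free energy, with 1.0 kcal/mol either way covering eight cases out of ten; of the 55 ranked pairs the ranking survives in 53; a difference changes by 0.8 kcal/mol in the median, a reaction energy on its own shifts by 16.4 kcal/mol: at least twice as much; the counts compare one setting with the other and give no verdict on the harmonic treatment. Held against that rule, this pair's difference changes by 0.4 kcal/mol, within the rule's 1.0 kcal/mol; the trifluoromethyl member stays the lower member, in electronic energy and in free energy.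

How often such an estimate holds was counted on some computed cases of the class; for further cases it may hold less often.

With the geometries unchanged, a better level, ωB97M-V/def2-TZVP, gives electronic reaction energies of -54.5 kcal/mol for the trifluoromethyl member and -51.1 kcal/mol for the vinyl member.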